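`CC1(C)CC(=O)[N-:8]/[N+:4]1=[CH:5]\C.C[CH:7]=[O:2]`

Two bonds have to be made here, C5-O2 and N8-C7, and this is the reaction that makes them: `CC1(C)CC(=O)[N-:8]/[N+:4]1=[CH:5]\C.C[CH:7]=[O:2]>>CC1(C)CC(=O)[N:8]2[N:4]1[C@H:5](C)[O:2][C@@H:7]2C`. The step drawn here, read from left to right, is a 1,3-dipolar cycloaddition of an azomethine imine to a carbonyl group.

Let us read the left side of that drawing atom by atom, and you follow along. The ring compound has a five-membered ring that holds a carbon with two methyl groups, a methylene carbon, a carbonyl carbon and two nitrogens. Which atoms carry the formal charges? N8 carries the negative one and stands next to the ring's carbonyl carbon; N4 carries the positive one and is double-bonded to C5, which bears a methyl group and a hydrogen. In the other molecule, C7 bears a methyl group and a hydrogen and is double-bonded to O2.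

Now compare the right side. Which atom pairs up with which? C5 takes O2 as a new neighbour, and C7 takes N8. C5-N4 drops to a single bond, and O2-C7 drops to a single bond. The formal charges on N4 and N8 are gone. You can trace the new ring yourself: N8, N4, C5, O2, C7. C5 and C7 each have four different neighbours on the right, and the drawing gives each a defined configuration. The methyl groups, the methylene carbon and the ring's carbonyl group are drawn alike on both sides. The transition state of this path is exo.

The path has a single stage. Ahead of our walk along it, a convention: unless something else is named, barriers are counted from the complex of the two partners and given in electronic energy, in the gas phase, at B3LYP-D3(BJ)/def2-SVP. And a second one: the bond orders are of Wiberg's kind, in the IAO basis.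

Now put your finger on C5 and O2, and on N8 and C7. In the calculation, once 2% of the stretch of the path in which the bonds change lies behind, the electronic energy at B3LYP-D3(BJ)/def2-SVP in the gas phase has come to 3.1 kcal/mol above the complex of the two partners; C5-O2 measures 2.69 Å (bond order 0.03), N8-C7 measures 2.44 Å (0.10).

Where does the transition state lie? On the computed path, the transition state lies at 59% of the stretch of the path in which the bonds change.

How high is it? The calculation gives a 15.4 kcal/mol barrier in electronic energy above the complex of the two partners at B3LYP-D3(BJ)/def2-SVP in the gas phase. Right beside it stands a 14.8 kcal/mol barrier in electronic energy above the complex of the two partners at ωB97M-V/def2-TZVP//B3LYP-D3(BJ)/def2-SVP in the gas phase.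

How far have the two forming bonds come there? At the transition state the two forming bonds stand, on average, at 44% of their change in bond order; under 40% counts as early and over 60% as late, so it is central; the per cent of the stretch measures something else, the place on the way.

Stay with C5-O2 and N8-C7. Along the computed path, once 76% of the stretch of the path in which the bonds change lies behind, the electronic energy at B3LYP-D3(BJ)/def2-SVP in the gas phase has come to 10.6 kcal/mol above the complex of the two partners; C5-O2 measures 1.82 Å (bond order 0.57), N8-C7 measures 1.69 Å (0.73). At 76% of that stretch the path is not yet at its end: the energy there lies 20.5 kcal/mol above the minimum at the product end of the path. The calculation closes the path with a -9.9 kcal/mol reaction energy in electronic energy between the minima at the two ends of the path at B3LYP-D3(BJ)/def2-SVP in the gas phase.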